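`C[N:5]([CH:3]=[O:7])[Si:6](C)(C)C>>C/[N:5]=[CH:3]/[O:7][Si:6](C)(C)C`

`C[N:5]([C:3](C(F)F)=[O:7])[Si:6](C)(C)C>>C/[N:5]=[C:3](\C(F)F)[O:7][Si:6](C)(C)C`

Each of the two reactions drawn here, read from left to right, is a 1,3-shift of a silyl group from nitrogen to oxygen.

What stays the same in the hydrogen member and the difluoromethyl member is the reacting core. Each starts from an amide whose nitrogen, N5, carries a methyl group and a trimethylsilyl group, the silicon Si6 being bonded directly to N5. N5 is also bonded to the carbonyl carbon C3, which is joined by a double bond to the oxygen O7. In both reactions the Si6-O7 bond forms and the Si6-N5 bond breaks, while N5-C3 rises to a double bond and C3-O7 drops to a single bond. The one group that differs stands on C3: a hydrogen atom in the hydrogen member, a difluoromethyl group in the difluoromethyl member. C3 is bonded to N5 and O7 on both sides of the arrow, and those two atoms are the ones whose bonds to Si6 change. The varied group thus sits on the atom next to both of them, and it stays on C3 throughout. The starting amide of the hydrogen member is a formamide, that of the difluoromethyl member a difluoroacetamide. Each product is a silyl imidate, with the trimethylsilyl group on O7 and the methyl group still on N5.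

The numbers compared are electronic energies in the gas phase; two barriers that lie 1.0 kcal/mol or less apart count as too close to call; the energies at both levels rest on the geometries optimised at B3LYP-D3(BJ)/def2-SVP; for either member a barrier is the height above the reactant at its lowest located minimum.

At B3LYP/def2-SVP the calculation gives 20.7 kcal/mol for the hydrogen member and 19.6 kcal/mol for the difluoromethyl member; between the two lies a gap of 1.1 kcal/mol, the difluoromethyl member being the lower.

The hydrogen member comes to a barrier of 21.4 kcal/mol at B3LYP-D3(BJ)/def2-SVP, the difluoromethyl member to one of 20.5 kcal/mol, a gap of 0.9 kcal/mol: too close to call.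

Going from B3LYP/def2-SVP to B3LYP-D3(BJ)/def2-SVP, the barrier of the hydrogen member moves by +0.7 kcal/mol, that of the difluoromethyl member by +0.9 kcal/mol; taken as the difluoromethyl member's barrier less the hydrogen member's, the gap is -1.1 kcal/mol at B3LYP/def2-SVP and -0.9 kcal/mol at B3LYP-D3(BJ)/def2-SVP, a move of 0.2 kcal/mol.

With 244 pairs of 171 reactions of this class counted, barriers move by 1.0 kcal/mol in the median, gaps by 0.2 kcal/mol, each taken without its sign; in eight of ten pairs the gap moves by 0.5 kcal/mol at most; among the 166 pairs with a called gap at B3LYP/def2-SVP the order is the same at B3LYP-D3(BJ)/def2-SVP for 157, the other way round for none and too close to call for 9; this pair is one of those counted.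

Turning to a further pair of the class, the gap at B3LYP-D3(BJ)/def2-SVP is estimated as the gap at B3LYP/def2-SVP, plus or minus 0.5 kcal/mol in eight cases of ten; a barrier by itself moves by 1.0 kcal/mol in the median, at least twice as far as a gap (0.2 kcal/mol); the 0.5 kcal/mol comes from the spread of the gaps' moves and holds nothing of the error of either level.

This pair's gap moves by 0.2 kcal/mol, within the 0.5 kcal/mol that eight of ten keep; the order of the two is called at B3LYP/def2-SVP and too close to call at B3LYP-D3(BJ)/def2-SVP.

How often such an estimate holds was counted on some computed cases of the class; for further cases it may hold less often.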